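Methoxy and methyl on one ketene carbon, cyclopropyl on the aldehyde carbon: those are the groups at the reacting atoms in `CO[C:7](C)=[C:2]=O.C1CC1[CH:4]=[O:1]>>CO[C@:7]1(C)[C:2](=O)[O:1][C@@H:4]1C1CC1`. The step drawn here, read from left to right, is a [2+2] cycloaddition of a ketene with a carbonyl compound to a beta-lactone.

On the left stand two molecules. The ketene `CO[C:7](C)=[C:2]=O` has C7, the carbon with the methoxy and methyl groups, joined by a double bond to C2, its middle carbon, and C2 has a double bond to its own oxygen. The aldehyde `[O:1]=[CH:4]C1CC1` is cyclopropanecarbaldehyde, with C4 joined by a double bond to O1, and C4 also carries one hydrogen. On the right stands one molecule, `CO[C@:7]1(C)[C:2](=O)[O:1][C@@H:4]1C1CC1`. This product holds a four-membered ring of three carbons and one oxygen. The bond C7-C4 forms between the substituted ketene carbon and the aldehyde carbon. The bond C2-O1 forms between the middle ketene carbon and the aldehyde oxygen. C7-C2 drops to a single bond, and C4-O1 drops to a single bond. In the product, C2 is the carbonyl carbon of a cyclic ester. C7 and C4 each bear four different groups, and each is drawn with a set configuration.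

The two levels differ in how the energy is computed, not in the structures: the geometries are those of B3LYP-D3(BJ)/def2-SVP; the comparison is of electronic energies in the gas phase; each reaction energy is taken between the separate, relaxed molecules of the two sides. This step's reaction energy is -38.7 kcal/mol at M06-2X/def2-TZVP and -41.3 kcal/mol at ωB97M-V/def2-TZVP, a shift of -2.6 kcal/mol. Within the class, over 383 counted steps, the shift has its median at -1.7 kcal/mol; -2.2 kcal/mol to -1.2 kcal/mol holds eight of ten; this step, one of those counted, lies under that span. For a further step of this class, the reaction energy at ωB97M-V/def2-TZVP is estimated as the one at M06-2X/def2-TZVP less 1.7 kcal/mol, with a margin of 0.5 kcal/mol, as far as that span reaches from the median; the margin is on the shift between the two levels alone, not on how accurate either level is. This step by the rule: -38.7 kcal/mol less 1.7 kcal/mol comes to -40.4 kcal/mol, where ωB97M-V/def2-TZVP gives -41.3 kcal/mol, 0.9 kcal/mol away, outside the margin.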